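`O=C1CC[N+:4](=[CH2:5])[N-:6]1.CC[C:1]#[C:3]C>>CC[C:1]1=[C:3](C)[CH2:5][N:4]2CCC(=O)[N:6]21`

`O=C1CC[N+:4](=[CH2:5])[N-:6]1.C[C:3]#[C:1]C(F)(F)F>>C[C:3]1=[C:1](C(F)(F)F)[N:6]2C(=O)CC[N:4]2[CH2:5]1`

As drawn, from left to right, either reaction is a 1,3-dipolar cycloaddition of an azomethine imine to an alkyne.

The azomethine imine is the same molecule in the ethyl member and in the trifluoromethyl member. It is a five-membered ring built from a carbonyl carbon, two methylene carbons and two adjacent nitrogens. N4 carries the formal positive charge and an exocyclic double bond to the methylene carbon C5; N6 carries the formal negative charge and is bonded to the carbonyl carbon. The partner in each member is an alkyne with the triple bond C3-C1, and C3 bears a methyl group in both. Two bonds form in both reactions: C5-C3 and N6-C1. C5-N4 drops to a single bond and C3-C1 drops to a double bond. As drawn, no bond breaks. The one group that differs stands on C1: an ethyl group in the ethyl member, a trifluoromethyl group in the trifluoromethyl member. C1 is itself a reacting atom, the alkyne carbon that takes the new bond to N6. Each product is a bicycle of two five-membered rings that share the nitrogen-nitrogen bond. The new ring runs through N4, C5, C3, C1 and N6, with C3-C1 as its double bond.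

Either member's barrier starts from the separated molecules; the numbers compared are barriers at B3LYP-D3(BJ)/def2-SVP in the gas phase; gaps of 1.0 kcal/mol or less are left uncalled; the geometries come from B3LYP-D3(BJ)/def2-SVP for both kinds of energy, the harmonic frequencies from the same level; the free energies are for 298.15 K, each molecule taken as an ideal gas at 1 atm; two freely moving molecules have become one body at the saddle point, which trades translation and rotation for vibration, and the free energy counts this trade where the electronic energy does not.

In electronic energy one finds a barrier of 6.7 kcal/mol for the ethyl member and of 6.8 kcal/mol for the trifluoromethyl member; at 0.1 kcal/mol apart the two are too close to call.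

The ethyl member's barrier stands at 22.1 kcal/mol and the trifluoromethyl member's at 20.9 kcal/mol in free energy; the gap is 1.2 kcal/mol, and the lower barrier is the trifluoromethyl member's.

Between electronic energy and free energy the two barriers move by +15.4 kcal/mol (the ethyl member) and +14.1 kcal/mol (the trifluoromethyl member); the gap, the trifluoromethyl member's barrier less the ethyl member's, goes from +0.1 kcal/mol to -1.2 kcal/mol: a move of 1.3 kcal/mol.

Among 147 counted pairs that 168 reactions of the class form, by size, the median move is 13.7 kcal/mol for a barrier and 0.6 kcal/mol for a gap, and eight gaps of ten move by 1.0 kcal/mol or less; taken over the 103 pairs whose gap is called in electronic energy: the same order in free energy in 92, the other order in none, too close to call in 11; this pair is among those counted.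

For a further pair of this class, what the gap is in electronic energy serves as the estimate in free energy, and eight of ten stay within 1.0 kcal/mol of that; against a gap's 0.6 kcal/mol, a barrier's own median move is 13.7 kcal/mol: twice as much or more; these numbers leave aside how near the harmonic treatment comes to the truth.

Worked on this pair: a move of 1.3 kcal/mol, beyond the allowance of 1.0 kcal/mol; the order of the two is too close to call in electronic energy and called in free energy, with the trifluoromethyl member the lower.

How often such an estimate holds was counted on some computed cases of the class; for further cases it may hold less often.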